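Let us put `[H]/N=[C:3](\C)[O:7][CH2:6][NH2:4]` on the board and read it as drawn. C3 carries a methyl group, a doubly bonded imine nitrogen with its own hydrogen, and the oxygen O7. O7 is joined to the methylene carbon C6, and C6 in turn bears the amino nitrogen N4. On the product side we have `[O:7]=[CH2:6]` and `[H]/N=[C:3](\C)[NH2:4]`. Reading one side against the other, C3-N4 forms, C3-O7 breaks and C6-N4 breaks, while C6-O7 rises to a double bond. The reacting atoms C3, O7, C6 and N4 close a ring of four atoms at the transition state.

What would one say with the structures alone? The forecaster reasoned that the imine nitrogen makes C3 electrophilic, so that the lone pair of N4 could begin to add there at the outset. It reasoned that the incoming nitrogen would push O7 off C3. The freed lone pairs of O7 would then press toward C6 and expel N4 from it. The forecaster argued that the amino group could leave C6 only as it becomes bound to C3, so C6-N4 should trail C3-O7. The forecaster pictured one saddle point but two recognizable stages: a substitution at C3 should come, and then the release of the formaldehyde unit would follow. The saddle should sit midway in geometry. The forecaster thought that a ring this small would give poor orbital overlap, and it expected a costly step on those grounds.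

Now we walk the path. We need our conventions on the board: the level is B3LYP-D3(BJ)/def2-SVP in the gas phase and the energies are given in electronic energy, unless something else is named; a barrier is counted from the minimum at the reactant end of the path. For the bonds, the bond orders are of Wiberg's kind, in the IAO basis and the charges are IAO charges.

We start at the reactant end and look at how near N4 stands to C3, and at the two bonds that have to go: 1% into the stretch of the path in which the bonds change, the electronic energy at B3LYP-D3(BJ)/def2-SVP in the gas phase stands at 15.6 kcal/mol above the minimum at the reactant end of the path; C3-N4 is 2.19 Å long (bond order 0.08), C3-O7 is 1.42 Å long (0.93), C6-N4 is 1.44 Å long (1.04).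

Where is the top of the climb? The calculation places the saddle point so that the transition state lies at 36% of the stretch of the path in which the bonds change. On its position, the blind forecast that the transition state would be central holds: judged by how far the bond changes have come, the transition state is central. At that place the three bonds are worth writing out one by one: 36% into the stretch of the path in which the bonds change, the electronic energy at B3LYP-D3(BJ)/def2-SVP in the gas phase stands at 48.1 kcal/mol above the minimum at the reactant end of the path; C3-N4 is 1.68 Å long (bond order 0.65), C3-O7 is 1.74 Å long (0.50), C6-N4 is 1.50 Å long (0.91).

How high is that for our purposes? The path itself has a barrier in electronic energy above the minimum at the reactant end of the path at B3LYP-D3(BJ)/def2-SVP in the gas phase that comes to 48.1 kcal/mol. A single-point refinement on the same geometries yields a barrier in electronic energy above the minimum at the reactant end of the path at ωB97M-V/def2-TZVP//B3LYP-D3(BJ)/def2-SVP in the gas phase that comes to 47.5 kcal/mol. As to the height, the blind forecast of 36.0 kcal/mol for the barrier in electronic energy above the minimum at the reactant end of the path at B3LYP-D3(BJ)/def2-SVP in the gas phase lies 12.1 kcal/mol under the calculated value.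

Next we ask which of the two breaking bonds goes when. For the bond at the imidate carbon, C3-O7 is half changed at 36% of the stretch of the path in which the bonds change. For the bond at the methylene carbon, C6-N4 is half changed at 66% of that stretch. Concerning this sequence, the blind forecast that C3-O7 would change before C6-N4 along the path holds: along the path C3-O7 changes before C6-N4. The new bond can be set against the methylene one as well: along the path C6-N4 lags behind C3-N4.

Does that spread make separate stages of the path? The blind forecast that the path would run in two stages does not hold: the path has a single stage.

Finally we go to the product end and look at what remains between the formaldehyde unit and the amidine: 100% into the stretch of the path in which the bonds change, the electronic energy at B3LYP-D3(BJ)/def2-SVP in the gas phase stands at 11.7 kcal/mol above the minimum at the reactant end of the path; C3-N4 is 1.41 Å long (bond order 1.08), C3-O7 is 2.60 Å long (0.00), C6-N4 is 2.29 Å long (0.14).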